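`CC[N+:3](=[CH2:8])[O-:9].CO[C:4]#[CH:6]>>CC[N:3]1[CH2:8][C:4](OC)=[CH:6][O:9]1`

`COC(=O)C[N+:3](=[CH2:8])[O-:9].CO[C:4]#[CH:6]>>COC(=O)C[N:3]1[CH2:8][C:4](OC)=[CH:6][O:9]1`

Each of the two reactions drawn here, read from left to right, is a 1,3-dipolar cycloaddition of a nitrone to an alkyne.

The alkyne is the same in the ethyl member and the (methoxycarbonyl)methyl member: a terminal alkyne whose carbon C4 carries a methoxy group and whose carbon C6 carries hydrogen. The reacting frame of the nitrone is also shared: N3, with a formal positive charge, is double-bonded to the methylene carbon C8 and single-bonded to O9, which has a formal negative charge. Two bonds form in each reaction, C8-C4 and O9-C6, so each end of the three-atom unit of the nitrone joins one alkyne carbon. C8-N3 drops to a single bond, and the triple bond C4-C6 becomes a double bond. No pair of bonded atoms is parted in the drawing. The one change lies in the group on N3: an ethyl group in the ethyl member, and in the (methoxycarbonyl)methyl member a methylene carbon that bears a methyl ester. N3 forms no new bond; it is bonded directly to C8 and O9, the two nitrone atoms that do, and it is one end of C8-N3. Each product is a neutral five-membered ring of N3, C8, C4, C6 and O9, with its double bond between C4 and C6, the methoxy group on C4 and the varied group still on N3.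

Two barriers that lie 1.0 kcal/mol or less apart count as too close to call; the barriers are given in electronic energy, in the gas phase; for either member a barrier is the height above the separated molecules; no structure is optimised anew for either level: the geometries are those of B3LYP-D3(BJ)/def2-SVP. At B3LYP-D3(BJ)/def2-SVP the calculation gives 8.9 kcal/mol for the ethyl member and 6.9 kcal/mol for the (methoxycarbonyl)methyl member, a gap of 2.0 kcal/mol with the (methoxycarbonyl)methyl member as the lower. The barriers at B3LYP-D3(BJ)/def2-TZVP are 13.4 kcal/mol for the ethyl member and 11.6 kcal/mol for the (methoxycarbonyl)methyl member: the (methoxycarbonyl)methyl member has the lower barrier, by 1.8 kcal/mol. Between B3LYP-D3(BJ)/def2-SVP and B3LYP-D3(BJ)/def2-TZVP the two barriers move by +4.5 kcal/mol (the ethyl member) and +4.7 kcal/mol (the (methoxycarbonyl)methyl member); the gap between the two, counted as the (methoxycarbonyl)methyl member's barrier less the ethyl member's, changes from -2.0 kcal/mol to -1.8 kcal/mol, by 0.2 kcal/mol. Among 438 counted pairs that 420 reactions of the class form, a gap moves by 0.4 kcal/mol in the median where a barrier moves by 4.9 kcal/mol (sizes alone), and by 0.8 kcal/mol or less in eight pairs of ten; the order that is called at B3LYP-D3(BJ)/def2-SVP, in 285 pairs, stands at B3LYP-D3(BJ)/def2-TZVP in 253, is turned round in none and is too close to call in 32; this pair is one of those counted. When a further pair of the class is taken up, the gap at B3LYP-D3(BJ)/def2-SVP stands for the gap at B3LYP-D3(BJ)/def2-TZVP, give or take 0.8 kcal/mol in eight cases of ten; against a gap's 0.4 kcal/mol, a barrier's own median move is 4.9 kcal/mol: twice as much or more; these numbers leave aside how near either level comes to the truth. This pair's own move of the gap, 0.2 kcal/mol, lies within the 0.8 kcal/mol that covers eight cases of ten; the order of the two holds, with the (methoxycarbonyl)methyl member the lower at B3LYP-D3(BJ)/def2-SVP as at B3LYP-D3(BJ)/def2-TZVP.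

How often such an estimate holds was counted on some computed cases of the class; for further cases it may hold less often.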